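Where on its path does the saddle point of this step lie, `O=[S:9]1(=O)[CH2:2][CH:8]=[CH:4][C@@H:7]1Cc1ccccc1>>O=[S:9]=O.c1ccc(C/[CH:7]=[CH:4]\[CH:8]=[CH2:2])cc1`, and where does that stand among steps of its own kind?

Let us begin with the bonds, since everything else hangs on them. C2-S9 breaks, and C7-S9 breaks: those are the two bonds that are lost, and they are the two that tie the sulfur to carbon. S9 departs with its two oxygens as `O=S=O`. No new bond appears between atoms that were unbonded in the reactant. The other changes lie among the four carbons. C2-C8 rises to a double bond. C4-C7 rises to a double bond. C8-C4 drops to a single bond.

The step drawn here, read from left to right, is a cheletropic loss of sulfur dioxide from a 3-sulfolene to a diene.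

Now take the structures one at a time, and read what each reacting atom carries. The reactant is `O=[S:9]1(=O)[CH2:2][CH:8]=[CH:4][C@@H:7]1Cc1ccccc1`, a five-membered ring of one sulfur and four carbons. Go round it from S9 and you meet C2, C8, C4 and C7, and then you are back at S9. S9 bears two oxygens, each drawn with a double bond. C2 is a methylene carbon, with two hydrogens and no other group. C8 and C4 are the two carbons of the drawn double bond, and each bears one hydrogen. C7 bears one hydrogen and a benzyl group, and it is the one stereocentre of the reactant. The benzyl group is joined to C7 through its own methylene carbon, and that carbon carries a phenyl group. So the two carbons bonded to sulfur are different as drawn: C2 has its two hydrogens, and C7 has a hydrogen and the benzyl group.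

On the other side of the arrow stand two molecules, where the left side has one. The organic product is `[CH2:2]=[CH:8]/[CH:4]=[CH:7]\Cc1ccccc1`, an open chain. C2 is its methylene end, bonded to C8; C8 is bonded to C4, and C4 to C7. C7 keeps the benzyl group, and the phenyl group is untouched by the step. C7 is no stereocentre in this diene. None of the species carries a formal charge as drawn.

Counted from the minimum at the reactant end of the path, the energies are electronic, at B3LYP-D3(BJ)/def2-SVP in the gas phase; how far a bond has come is measured by the share made of its change in Wiberg bond order from end to end of the path. The barrier comes to 25.0 kcal/mol, the reaction energy to +4.9 kcal/mol. At the saddle point C2-S9 measures 2.31 Å (bond order 0.36) and C7-S9 measures 2.38 Å (bond order 0.32). At the saddle point the two breaking bonds have come 55% of their way on the mean; its class, 408 steps computed alike, has a median of 54%, with eight of ten from 50% to 58%: this step lies inside that span. Halved at the median of their reaction energies, +1.1 kcal/mol, these steps show a median of 54% at the saddle points of the half with the lower reaction energies and of 55% in the other half: in this class the two halves do not part clearly; this step is of the half with the higher reaction energies. Three classes computed alike, in the order of their median reaction energies, each with that median and with the median of how far the bonds have come at its saddle points: 273 steps of the kind a 1,3-dipolar cycloaddition of a nitrile imine to an alkene: -56.0 kcal/mol, 23%; 657 steps of the kind a 1,3-dipolar cycloaddition of a diazo compound to an alkene: -23.3 kcal/mol, 34%; this step's own class, 408 steps: +1.1 kcal/mol, 54%. This step's barrier is better taken from ωB97M-V/def2-TZVP, which on the same geometries gives 38.2 kcal/mol. For steps of this kind ωB97M-V/def2-TZVP puts the reaction energy about 13 kcal/mol higher than B3LYP-D3(BJ)/def2-SVP does, which would make it about +18 kcal/mol for this step. At ωB97M-V/def2-TZVP the median reaction energy for this step's class would be about +14 kcal/mol in place of +1.1 kcal/mol. At ωB97M-V/def2-TZVP the median reaction energy for the 1,3-dipolar cycloaddition of a diazo compound to an alkene would be about -31 kcal/mol in place of -23.3 kcal/mol.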